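What did the forecaster have to go on? Only the drawn structures, the list of bonds that change, and the method and medium; no energy, no distance and no bond order. The starting material is `C[N:7](C)[C@H:9](N)/[CH:1]=[CH:4]\O` and the product is `C[N:7](C)[C@H:4](O)/[CH:1]=[CH:9]/N`. The dimethylamino nitrogen N7 sits on C9, the carbon that also carries the primary amino group. C9 is joined to C1, and C1 is double-bonded to C4, the carbon that carries the hydroxyl group. In the product the same nitrogen sits on C4. To get there, N7-C4 forms and C9-N7 breaks. C4-C1 drops to a single bond, and C9-C1 rises to a double bond. The reacting atoms N7, C9, C1 and C4 make up a ring of four atoms at the transition state. Every other atom keeps the neighbours it had.

From that much, the forecaster reasoned that the nitrogen would have to stay partly attached to both end carbons while it crossed. It thought that such a four-membered arrangement would be geometrically and electronically awkward. The forecaster argued that the three-carbon unit would have to take up some positive charge during the shift. It expected the amino group on C9 to help as the old bond let go, and it expected the hydroxyl group on C4 to help as the nitrogen arrived. The forecaster concluded that this help would reduce the cost but would leave the geometric penalty in place, and it guessed its barrier accordingly. The forecaster judged the two end carbons to be alike electronically. It expected the two ends of the path to be close in energy, so the crossing point should lie in the middle of the path. Both partial bonds to nitrogen should then be stretched by like amounts. The forecaster thought that the breaking bond would be the slightly longer of the two, since the amino group should assist departure somewhat more than the hydroxyl group should assist arrival.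

Now to the optimised structures, starting with the geometry around the nitrogen. The new bond is the place to begin. The saddle point has N7-C4 measuring 1.88 Å at the transition state, against N7-C4 measuring 1.45 Å at the product end of the path. On this distance, the blind forecast of 2.10 Å for N7-C4 at the transition state came out 0.22 Å too long. The old bond comes next. The optimised reactant shows C9-N7 measuring 1.50 Å at the reactant end of the path, and the saddle point shows C9-N7 measuring 1.66 Å at the transition state. The forecast of 2.20 Å for C9-N7 came out 0.54 Å too long. The guess that the breaking bond would be longer than the forming bond does not hold: at the saddle point it is the shorter.

Distances tell one side of how far each bond has come; bond orders tell the other. A word on terms: by bond order is meant the Wiberg bond order in the IAO basis, by charge the IAO charge. In the calculation, N7-C4 stands at 53% of its change in bond order at the transition state, while C9-N7 stands at 20% of its change in bond order. The carbon chain can be asked the same question, and there the saddle point has C4-C1 with a bond order of 1.26 and C9-C1 with a bond order of 1.05. For the two bonds to nitrogen, on average the two forming and breaking bonds stand at 36% of their change in bond order. As to where on the path the crossing point lies, the blind forecast that the transition state would be central does not hold: the saddle point is early.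

That leaves the energies, and a convention is needed for them: what follows is electronic energy at B3LYP-D3(BJ)/def2-SVP in the gas phase wherever nothing else is named, with each barrier counted from the minimum at the reactant end of the path. Between the two ends the calculation finds a 9.2 kcal/mol reaction energy in electronic energy between the minima at the two ends of the path at B3LYP-D3(BJ)/def2-SVP in the gas phase. At this level, those minima lie further apart in energy than the forecaster expected. The height of the crossing was checked with two further methods on the same geometries. One of them returns a barrier in electronic energy above the minimum at the reactant end of the path at M06-2X/def2-TZVP//B3LYP-D3(BJ)/def2-SVP in the gas phase that comes to 64.2 kcal/mol. The other returns a barrier in electronic energy above the minimum at the reactant end of the path at ωB97M-V/def2-TZVP//B3LYP-D3(BJ)/def2-SVP in the gas phase that comes to 62.7 kcal/mol. The method used for the geometries itself yields a barrier in electronic energy above the minimum at the reactant end of the path at B3LYP-D3(BJ)/def2-SVP in the gas phase that comes to 64.9 kcal/mol. For the height of the climb, the blind forecast of 39.0 kcal/mol for the barrier in electronic energy above the minimum at the reactant end of the path at B3LYP-D3(BJ)/def2-SVP in the gas phase came out 25.9 kcal/mol too low.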